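`CC(C)(C1CCC1)[S@H+:6][SiH2-:7]`

Start with what surrounds the sulfur, S6. It holds a hydrogen, H6, a silicon, Si7, and a carbon bearing two methyl groups and a cyclobutyl group. Si7 holds two hydrogens of its own and is otherwise joined only to S6. The step as drawn is `CC(C)(C1CCC1)[S@H+:6][SiH2-:7]>>CC(C)(C1CCC1)[S:6][SiH3:7]`. The step drawn here, read from left to right, is a shift of a hydrogen from sulfur to silicon in the Lewis adduct of a silylene with a single thiol molecule, the second half of the insertion into the S-H bond, computed in the gas phase.

In the reactant, S6 carries a formal plus charge and Si7 a formal minus charge. The S6-H6 bond breaks, and H6 ends up on silicon through the new Si7-H6 bond. The product carries no formal charges. S6 is joined there to the carbon and to Si7, and Si7 holds three hydrogens.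

The zero of every barrier is the reactant at its lowest located minimum; all barriers rest on electronic energies from B3LYP-D3(BJ)/def2-SVP; no structure was relaxed in a solvent model: each such model acts on the gas-phase geometries as they are. The barrier of this step is 18.1 kcal/mol in the gas phase, 22.3 kcal/mol in a conductor-like polarizable continuum model of acetonitrile; the shift with the change of medium is +4.2 kcal/mol. With 141 steps of this class counted, the same change of medium shifts the barrier by +3.7 kcal/mol in the median, and by +2.8 kcal/mol to +4.6 kcal/mol in eight of ten; this step belongs to those counted and lies within that span. With a further step of the class in view, the class's rule gives that step's barrier in the conductor-like model of acetonitrile as the one in the gas phase plus 3.7 kcal/mol, the margin being 0.9 kcal/mol, the farthest that the span runs from its median; the margin takes up the spread of the shift: how near a continuum model comes to a real solvent is another matter. Taking this step as the case, 18.1 kcal/mol plus 3.7 kcal/mol is 21.8 kcal/mol; computed in the conductor-like model of acetonitrile, the barrier is 22.3 kcal/mol, and that leaves 0.5 kcal/mol, inside the margin; without the 3.7 kcal/mol of the rule the gap is 4.2 kcal/mol.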